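Take the bonds in `C[C:6]1(C)[CH2:1][N:2](c2ccc(F)cc2)[C:7]1=O>>C[C:6](C)=[CH2:1].O=[C:7]=[N:2]c1ccc(F)cc1`: C6-C7 breaks, and C1-N2 breaks. What do you need to see in the drawing? Start from the ring of the reactant, `C[C:6]1(C)[CH2:1][N:2](c2ccc(F)cc2)[C:7]1=O`: it has four atoms, C6, C1, N2 and C7. C6 carries two methyl groups, C1 is a methylene carbon, N2 carries the fluorophenyl group, and C7 carries the carbonyl oxygen. Cut the two bonds and the ring comes apart into two molecules. What is left on each side? C6 stays joined to C1, and C6-C1 rises to a double bond, which gives `C=C(C)C`. N2 stays joined to C7, and N2-C7 rises to a double bond, which gives `O=C=Nc1ccc(F)cc1`.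

The step drawn here, read from left to right, is a [2+2] cycloreversion of a beta-lactam to an alkene and an isocyanate.

Now you can put your questions. How high is the saddle point between these two sides? What separates the two sides in energy? And how far does each number differ from level to level? The saddle point and the minima on both sides were optimised at B3LYP-D3(BJ)/def2-SVP, and that is the geometry's own level. Every other level you meet in this case is a single point on those geometries.

What follows is electronic energy at B3LYP-D3(BJ)/def2-SVP in the gas phase, with each barrier counted from the reactant at its lowest located minimum, wherever nothing else is named.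

How high, then, is the saddle point? The calculation finds a 57.5 kcal/mol barrier at B3LYP-D3(BJ)/def2-SVP in the gas phase, in electronic energy, above the reactant at its lowest located minimum. And the two sides? They are separated by a reaction energy of 19.1 kcal/mol at B3LYP-D3(BJ)/def2-SVP in the gas phase, in electronic energy, between the separate, relaxed molecules of the two sides.

Keep those geometries and take the next name on your list. What does it make of the saddle point? It returns a 59.8 kcal/mol barrier at PBE0-D3(BJ)/def2-TZVP//B3LYP-D3(BJ)/def2-SVP in the gas phase, in electronic energy, above the reactant at its lowest located minimum. The two sides are separated by a reaction energy of 21.8 kcal/mol at PBE0-D3(BJ)/def2-TZVP//B3LYP-D3(BJ)/def2-SVP in the gas phase, in electronic energy, between the separate, relaxed molecules of the two sides. What is the shift? Set against B3LYP-D3(BJ)/def2-SVP, PBE0-D3(BJ)/def2-TZVP//B3LYP-D3(BJ)/def2-SVP raises the barrier, counted from the reactant at its lowest located minimum, by 2.3 kcal/mol; both barriers are in electronic energy in the gas phase.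

One name remains, again as a single point on those geometries. Ask it the same two questions. For the saddle point you get a 62.2 kcal/mol barrier at ωB97X-D/6-311+G(d,p)//B3LYP-D3(BJ)/def2-SVP in the gas phase, in electronic energy, above the reactant at its lowest located minimum. For the two sides you get a reaction energy of 20.9 kcal/mol at ωB97X-D/6-311+G(d,p)//B3LYP-D3(BJ)/def2-SVP in the gas phase, in electronic energy, between the separate, relaxed molecules of the two sides. And the shift? Set against B3LYP-D3(BJ)/def2-SVP, ωB97X-D/6-311+G(d,p)//B3LYP-D3(BJ)/def2-SVP raises the barrier, counted from the reactant at its lowest located minimum, by 4.7 kcal/mol; both barriers are in electronic energy in the gas phase.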